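`CC(C)(OC(F)(F)F)[C:2]#[CH:7].C[S:1][OH:4]`

C7-H4 and C2-S1 are the bonds to make and O4-H4 is the bond to break in `CC(C)(OC(F)(F)F)[C:2]#[CH:7].C[S:1][OH:4]>>CC(C)(OC(F)(F)F)[C:2](=[CH2:7])[S@@:1](C)=[O:4]`.

The step drawn here, read from left to right, is a syn addition of a sulfenic acid to an alkyne over five centres, giving the vinyl sulfoxide.

What are the two molecules on the left? One is a terminal alkyne: the triple bond joins C2 and C7, and C7 carries one hydrogen of its own. The other is a sulfenic acid with a methyl group on S1; its oxygen, O4, carries H4.

What sits next to the triple bond? C2 carries a carbon that bears two methyl groups and a trifluoromethoxy group, bound through the ether oxygen. C2 has no hydrogen, and C7 has no substituent, so the two ends of the alkyne are different.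

Which end takes which new partner? As drawn, S1 bonds to C2, the substituted end, and H4 bonds to C7, the terminal end. C7 becomes a methylene end with two hydrogens.

What is on the right? There is one molecule, the vinyl sulfoxide. C7-C2 drops to a double bond, and O4 carries no hydrogen.

What does the sulfur look like there? The link between sulfur and oxygen, single in the acid, is drawn double in the sulfoxide. The sulfur is drawn as a stereocentre with a defined configuration.

Both reaction energies are differences between the separate, relaxed molecules of the two sides, product side less reactant side; in this class two molecules become one; everything here is at B3LYP-D3(BJ)/def2-SVP in the gas phase, the geometries and harmonic frequencies too. A correction of +3.0 kcal/mol leads from this step's reaction energy of -29.4 kcal/mol in electronic energy to -26.4 kcal/mol with zero-point energy. Joining two molecules into one turns part of their free motion into vibrations; each vibration holds zero-point energy even at absolute zero, and the product side carries more of that energy. Over all 22,029 computed steps in which two molecules become one, whatever their class, none larger than 28 non-hydrogen atoms, around a median of +4.5 kcal/mol, four in five of the corrections lie from +3.4 kcal/mol to +5.6 kcal/mol; a step of an unknown class can go by this: add 4.5 kcal/mol to its electronic reaction energy, give or take 1.1 kcal/mol. That count is mostly of cycloadditions, though, and a whole class of any kind can lie outside its margin. In this one class 289 steps are counted: median correction +2.9 kcal/mol, four fifths of them between +2.7 kcal/mol and +3.1 kcal/mol; this step lies inside that range. The reaction energy with zero-point energy of a further step of this class is estimated by its electronic reaction energy plus 2.9 kcal/mol, the margin being 0.2 kcal/mol, as far as that range reaches from the median; neither margin says how accurate a reaction energy is at this level: each measures the spread of the correction. Worked on this step, the rule by the count of molecules gives -24.9 kcal/mol; computed: -26.4 kcal/mol; 1.5 kcal/mol apart, outside the count's margin of 1.1 kcal/mol. With the class's median instead, -29.4 kcal/mol plus 2.9 kcal/mol makes -26.5 kcal/mol, 0.1 kcal/mol away from the computed -26.4 kcal/mol, inside the class's margin of 0.2 kcal/mol; the nearer estimate is the class's.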